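`C[C:5](C)=[CH2:6].Fc1c(F)c(F)c([C:8](=[O:4])[O:10][OH:7])c(F)c1F>>C[C:5]1(C)[CH2:6][O:7]1.Fc1c(F)c(F)c([C:8]([OH:4])=[O:10])c(F)c1F`

`C[C:5](C(F)(F)F)=[CH2:6].Fc1c(F)c(F)c([C:8](=[O:4])[O:10][OH:7])c(F)c1F>>C[C@@:5]1(C(F)(F)F)[CH2:6][O:7]1.Fc1c(F)c(F)c([C:8]([OH:4])=[O:10])c(F)c1F`

As drawn, from left to right, either reaction is an epoxidation of an alkene by a peracid (the Prilezhaev reaction).

The one change between the two structures is the group on C5: a methyl group in the methyl member, a trifluoromethyl group in the trifluoromethyl member. C5 is one of the reacting atoms, as it picks up the new C5-O7 bond, and the changed group stands directly on it. The alkene carbon C5 carries one further methyl group in both members, and its double bond runs to C6, a methylene end. The oxidant is the same in both: pentafluoroperbenzoic acid, a benzene ring with five fluorines and a peracid group on the sixth ring carbon. In that group, C8 has a double bond to O4 and a single bond to O10; O10 is joined to O7, and O7 carries H7.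

Three bonds form and two break, alike in both members. O7 ends up on the alkene: C6-O7 and C5-O7 form, closing a three-membered ring of C5, C6 and O7. O7-O10 breaks. O7-H7 breaks, and H7-O4 forms. C6-C5 drops to a single bond, C8-O4 drops to a single bond, and O10-C8 rises to a double bond. The products are an epoxide and pentafluorobenzoic acid. The epoxide of the methyl member has two methyl groups on C5; that of the trifluoromethyl member has a methyl group and a trifluoromethyl group on C5.

Gaps of 1.0 kcal/mol or less are left uncalled; both members' barriers are counted from the separated molecules; both levels use one set of geometries, optimised at B3LYP-D3(BJ)/def2-SVP; the kind of energy and the medium stay the same throughout: electronic energy, in the gas phase.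

At M06-2X/def2-TZVP one finds a barrier of 21.3 kcal/mol for the methyl member and of 28.1 kcal/mol for the trifluoromethyl member: the two lie 6.8 kcal/mol apart, and the methyl member has the lower barrier.

At ωB97M-V/def2-TZVP the barrier is 17.3 kcal/mol for the methyl member and 23.7 kcal/mol for the trifluoromethyl member; the gap is 6.4 kcal/mol, and the lower barrier is the methyl member's.

The methyl member's barrier moves by -4.0 kcal/mol from M06-2X/def2-TZVP to ωB97M-V/def2-TZVP, the trifluoromethyl member's by -4.4 kcal/mol; the gap, the trifluoromethyl member's barrier less the methyl member's, goes from +6.8 kcal/mol to +6.4 kcal/mol: a move of 0.4 kcal/mol.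

For the 570 pairs counted in this class, which 412 reactions make up, the median size of a barrier's move is 4.1 kcal/mol, that of a gap's move 0.2 kcal/mol; 0.5 kcal/mol or less is the move of eight gaps in ten; where the gap is called at M06-2X/def2-TZVP, in 443 pairs, the order holds at ωB97M-V/def2-TZVP in 422, turns in none and is too close to call in 21; the count takes in this pair too.

Should a further pair of this class come up, the gap at ωB97M-V/def2-TZVP is estimated as the gap at M06-2X/def2-TZVP, plus or minus 0.5 kcal/mol in eight cases of ten; against a gap's 0.2 kcal/mol, a barrier's own median move is 4.1 kcal/mol: twice as much or more; what is counted is what the change of level does to a pair's gap, not the error of either level.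

Here the gap moves by 0.4 kcal/mol, which is within the allowance of 0.5 kcal/mol; and the order stands: the lower barrier is the methyl member's at M06-2X/def2-TZVP and at ωB97M-V/def2-TZVP.

How often such an estimate holds was counted on some computed cases of the class; for further cases it may hold less often.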